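What barrier does the calculation give for the step below, where does this step stand among the steps of its class, and what is to be allowed for on a next step of that class? The step is `CC[C@@H:5]1[C:6](=O)[C:2](OC)=[C:3]1OC>>CC/[CH:5]=[C:3](\OC)[C:2](OC)=[C:6]=O`. Of the atoms that react, C5 carries an ethyl group and one hydrogen, C6 carries the carbonyl oxygen, and C2 and C3 carry one methoxy group each. The step drawn here, read from left to right, is an electrocyclic ring opening of a cyclobutenone to a vinylketene. The reactant `CC[C@@H:5]1[C:6](=O)[C:2](OC)=[C:3]1OC` has a ring of four carbon atoms, running C5, C6, C2, C3 and back to C5, with the double bond of the ring between C2 and C3; C5 is its one stereocentre as drawn. C6-C5 breaks, and the ring opens. C6-C2 rises to a double bond, C3-C5 rises to a double bond, and C2-C3 drops to a single bond. The product `CC/[CH:5]=[C:3](\OC)[C:2](=[C:6]=O)OC` is an open chain with a ketene at its end: C6 now bears its oxygen and the new double bond to C2, and the new double bond from C3 joins the methoxy-bearing carbon to the ethyl-bearing C5. Electronic energies in the gas phase, barriers from the minimum at the reactant end of the path; both levels on geometries from B3LYP-D3(BJ)/def2-SVP. The barrier of this step: 28.2 kcal/mol at B3LYP/def2-SVP; 27.3 kcal/mol at B3LYP-D3(BJ)/def2-SVP; the move, -0.9 kcal/mol. The moves of 127 steps computed alike in its class have the median -0.6 kcal/mol; the middle eight tenths reach from -1.0 kcal/mol to -0.2 kcal/mol: this step lies inside that span. The class's median added to the barrier at B3LYP/def2-SVP estimates the barrier at B3LYP-D3(BJ)/def2-SVP for a next step computed alike, 0.4 kcal/mol being the allowance: among the steps counted the allowance covered eight of ten or more. Before anything is added, this step's two barriers stand 0.9 kcal/mol apart; the sum comes to 27.6 kcal/mol with the median, 0.3 kcal/mol away: within the allowance. This step belongs to the 127 steps counted.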